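Which groups sit on the reacting atoms of this reaction? `C=C[C:8]#[N+:9][O-:4].FC(F)(F)Oc1ccc([C:3]#[N:5])cc1>>C=C[c:8]1[n:9][o:4][c:3](-c2ccc(OC(F)(F)F)cc2)[n:5]1`

As drawn, from left to right, this step is a 1,3-dipolar cycloaddition of a nitrile oxide to a nitrile.

What does the left partner carry? In `C=C[C:8]#[N+:9][O-:4]`, C8 bears a vinyl group and is joined by a triple bond to N9. N9 carries a formal positive charge and is bonded to O4, which carries a formal negative charge. The vinyl group is the one substituent on this three-atom chain of C8, N9 and O4, and O4 and N9 bear nothing further.

What does the right partner carry? In `[N:5]#[C:3]c1ccc(OC(F)(F)F)cc1`, C3 bears a benzene ring and is joined by a triple bond to N5, which has no substituent. The ring holds a trifluoromethoxy group para to this cyano group, and none of its atoms is a reacting atom.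

Which atoms become bonded? The two ends of the chain, C8 and O4, pair with the two atoms of the cyano group: C8 with N5, and O4 with C3. Two bonds form, C8-N5 and O4-C3. At the saddle point the reacting atoms form a ring of five atoms.

What becomes of the triple bonds? C8-N9 and N5-C3 are drawn as triple bonds on the left, and on the right each is a bond within a ring.

What is new in `C=C[c:8]1[n:9][o:4][c:3](-c2ccc(OC(F)(F)F)cc2)[n:5]1`? It contains a five-membered ring of two carbons, two nitrogens and one oxygen. In that ring, C8 bears the vinyl group and C3 bears the benzene ring with its trifluoromethoxy group, while N9, O4 and N5 bear no substituent and the formal charges of the left partner are gone.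

Counted from the separated molecules: electronic energies, gas phase, geometries from B3LYP-D3(BJ)/def2-SVP throughout. 8.3 kcal/mol at B3LYP-D3(BJ)/def2-SVP, 12.0 kcal/mol at ωB97M-V/def2-TZVP: this step's barrier moves by +3.7 kcal/mol between the two. Eight of ten of the 56 steps of its class computed alike show a move between +3.1 kcal/mol and +4.5 kcal/mol, with a median of +3.8 kcal/mol: this step lies inside that span. A next step of this class computed alike: its barrier at B3LYP-D3(BJ)/def2-SVP plus the class's median, give or take 0.7 kcal/mol, is what to expect at ωB97M-V/def2-TZVP: it held in eight of ten or more of these steps. For this step the sum is 12.1 kcal/mol and the barrier at ωB97M-V/def2-TZVP 12.0 kcal/mol: 0.1 kcal/mol apart, within the allowance; without the median added the miss is 3.7 kcal/mol; this step is itself among the 56 steps counted.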